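How high is the barrier for this step, and how long are the two changing bonds at its transition state: `C([N:9]1C[C@@H](C[C@@H]1C(=O)Nc1cc(C(F)(F)F)c(Cl)cc1)NC(c1cc(ccc1)-c1ccc(nc1)N)=O)CC[CH2:6][Br:8]>>c1(Cl)ccc(cc1C(F)(F)F)NC([C@@H]1[N+:9]2(CCC[CH2:6]2)C[C@@H](C1)NC(c1cc(-c2ccc(N)nc2)ccc1)=O)=O.[Br-:8]`?

The forecaster reasoned from these structures alone that a neutral molecule would have to split into a cation and an anion here, and that nothing outside the molecule would ease that separation of charge. The drawing shows a displacement of bromide by an amine of the same chain, which closes a ring. N9 stands in a ring and bears a chain whose terminal carbon C6 carries Br8. In the products, N9 carries a positive charge and bears C6 in a new ring, beside bromide. N9-C6 forms and C6-Br8 breaks.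

Now let us weigh the effects as the forecaster did. The forecaster judged that closing this ring should be easy, and that the tether should allow a nearly collinear approach. The forecaster thought that the anilide carbonyl on the neighbouring carbon should weaken N9 somewhat. The forecaster argued that the amide nitrogen-hydrogen groups could bind the departing bromide and ease the charge separation. It reasoned that the anilide hydrogen might sit on the N9 lone pair in the reactant, and that this should give back some of the gain. The forecaster concluded that the barrier should be lower than it would be without that help. The forecaster expected a stretched C6-Br8 and a fairly short N9-C6 in the transition structure, with much of the charge developed. It guessed a figure for the barrier and for each length.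

A neural network potential named OrbMol v2 gave both energies and geometries. Gas-phase electronic energy is meant, measured from the starting minimum, if nothing else is said.

The step has a barrier that comes to 28.3 kcal/mol. The blind forecast of 24.0 kcal/mol for the barrier proved 4.3 kcal/mol too low. The same step comes with a -9.5 kcal/mol reaction energy between the minima at either end, with the products still together as an ion pair. The path began from a single starting conformer.

How far have the two bonds changed at the transition state? Bond orders are of Wiberg's kind, from GFN2-xTB. The computed structure shows N9-C6 with a bond order of 0.38 in the transition structure, beside C6-Br8 with a bond order of 0.51.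

Let us take the lengths one bond at a time. For the bond that breaks, the computation gives C6-Br8 measuring 1.95 Å at the reactant end and C6-Br8 at 2.54 Å at the transition state. The forecast of 2.60 Å for C6-Br8 proved 0.06 Å too long. The new bond appears as N9-C6 at 1.51 Å at the end of the path. The saddle point itself shows N9-C6 of length 1.95 Å at the saddle. The forecast of 2.05 Å for N9-C6 was 0.10 Å too long. The potential aims to copy ωB97M-V in def2-TZVPD.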